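The forecaster pictured a single four-centre event on seeing the two molecules: the acid would add across the nitrogen-carbon double bond of the isocyanate while keeping its hydroxyl hydrogen. The drawn structures are `C[C:8](=O)[OH:6]` and `C[N:1]=[C:4]=O`, and the product is `C[C:8](=O)[N:1](C)[C:4](=O)[OH:6]`. Read off those drawings, the bookkeeping is short. C4-O6 forms, N1-C8 forms, and C8-O6 breaks. The four atoms N1, C4, O6 and C8 make up a ring of four at the transition state, and the acetyl group moves from oxygen to nitrogen.

The forecaster reasoned that C4 would be the site that takes the attack. It thought that a neutral hydroxyl oxygen still carrying its proton would be a weak attacker. The forecaster argued that C8 would have to hold on to both O6 and N1 inside a four-membered ring, and that overlap in such a ring would be poor. From this the forecaster concluded that the barrier should lie above that of a simple addition. On geometry, the forecaster expected the attack of O6 on C4 to run ahead, so that this distance would already be short while the acyl transfer would trail and leave N1 and C8 apart. With the old bond partly gone and both new ones partly made, the forecaster judged that the transition state would sit midway between the two ends.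

Now to the calculation, and the names come before anything else: partner A is `C[C:8](=O)[OH:6]`, which bears O6 and C8, and partner B is `C[N:1]=[C:4]=O`, which bears N1 and C4. The saddle point found for this ring shows lengths of 1.87 Å for N1-C8 and 1.78 Å for C4-O6 and 1.61 Å for C8-O6 at the transition state. For scale, the path has C8-O6 at 1.33 Å at the reactant end of the path, and the finished product shows N1-C8 at 1.42 Å at the product end of the path and C4-O6 at 1.35 Å.

How far has each bond changed at that point? A word on the measure used: bond orders are Wiberg bond orders in the IAO basis and charges are IAO charges, at B3LYP-D3(BJ)/def2-SVP. By that measure, the bond order of N1-C8 at the transition state, 0.41, and that of C4-O6, 0.44, are about the same. The calculation also gives C8-O6 with a bond order of 0.62 at the transition state. On the two new bonds, at the transition state, C4-O6 and N1-C8 are about equally far along. Over the whole set, on average the three forming and breaking bonds stand at 42% of their change in bond order at the transition state, and the calculation gives a synchronicity of 0.95 at the transition state.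

Next the question of height, and the convention for it: barriers are counted from the complex of the two partners; unless something else is named they are given in electronic energy, in the gas phase, at ωB97M-V/def2-TZVP//B3LYP-D3(BJ)/def2-SVP. The calculation gives a barrier of 47.6 kcal/mol in electronic energy above the complex of the two partners at ωB97M-V/def2-TZVP//B3LYP-D3(BJ)/def2-SVP in the gas phase. The overall change comes out as a reaction energy of -9.3 kcal/mol in electronic energy between the minima at the two ends of the path at ωB97M-V/def2-TZVP//B3LYP-D3(BJ)/def2-SVP in the gas phase.

What does it cost to bend each molecule into shape? The calculation gives 27.9 kcal/mol of electronic energy to distort partner A into its transition-state shape at B3LYP-D3(BJ)/def2-SVP in the gas phase. For the other molecule it gives 24.4 kcal/mol of electronic energy to distort partner B into its transition-state shape at B3LYP-D3(BJ)/def2-SVP in the gas phase. Between the two, the electronic distortion energy of partner B at B3LYP-D3(BJ)/def2-SVP in the gas phase, 24.4 kcal/mol, is smaller than that of partner A, 27.9 kcal/mol. Against these costs the calculation sets an electronic interaction energy of -16.0 kcal/mol between the two distorted partners at the transition state at B3LYP-D3(BJ)/def2-SVP in the gas phase.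

That leaves the verdicts, item by item. On the height of the climb, the blind forecast of 38.0 kcal/mol for the barrier in electronic energy above the complex of the two partners at ωB97M-V/def2-TZVP//B3LYP-D3(BJ)/def2-SVP in the gas phase came out 9.6 kcal/mol too low. On the acyl transfer distance, the blind forecast of 2.05 Å for N1-C8 at the transition state came out 0.18 Å too long. On the oxygen attack distance, the forecast of 1.65 Å for C4-O6 came out 0.13 Å too short, which counts as a hit. On where the saddle point lies along the path, the blind forecast that the transition state would be central holds: the transition state is central.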